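Take the drawing first, and trust nothing else yet. The first member is `[N-:2]=[N+:1]=[O:4].COC(=O)O[C:5]1=[CH:3]CCCC1>>COC(=O)O[C@@:5]12CCCC[C@@H:3]1[O:4][N:1]=[N:2]2`. In it C3 bears a hydrogen, and C5 bears the oxygen of the methoxycarbonyloxy group. The second member is `[N-:2]=[N+:1]=[O:4].N#CC[C:5]1=[CH:3]CCCC1>>N#CC[C@:5]12CCCC[C@H:3]1[O:4][N:1]=[N:2]2`, where C5 bears the methylene carbon of the cyanomethyl group and the cyano group stands one atom further out. In both, nitrous oxide adds across the ring double bond: O4-C3 forms, N2-C5 forms, and C3-C5 and N1-O4 each drop to a single bond. The one change sits on C5, an atom that gains a bond.

What might that change do? The forecaster reasoned that the oxygen on C5 would act as a lone-pair donor and that C3 would become the nucleophilic end of the alkene. It expected the orientation drawn here to be mismatched with that polarization, and it judged that this would penalize the transition state. The forecaster thought the cyanomethyl group would push neither way and would leave the alkene nearly unpolarized. The forecaster expected the cyanomethyl member to have the lower barrier, and it also guessed a size for the gap.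

Unless the sentence names something else, read every energy as electronic energy at ωB97M-V/def2-TZVP on geometries from B3LYP-D3(BJ)/def2-SVP in the gas phase and every barrier as measured from the separated molecules. On the direction of the gap, the blind forecast that the cyanomethyl member would have the lower barrier holds: the barrier in electronic energy above the separated molecules at ωB97M-V/def2-TZVP//B3LYP-D3(BJ)/def2-SVP in the gas phase for the methoxycarbonyloxy member, 32.5 kcal/mol, is higher than that for the cyanomethyl member, 30.4 kcal/mol. The blind forecast of 2.5 kcal/mol for the gap by which the cyanomethyl member would lie below the other, both barriers taken in electronic energy above the separated molecules at ωB97M-V/def2-TZVP//B3LYP-D3(BJ)/def2-SVP in the gas phase, came out 0.4 kcal/mol too large, which counts as a hit. Read from one member to the other, the barrier in electronic energy above the separated molecules at ωB97M-V/def2-TZVP//B3LYP-D3(BJ)/def2-SVP in the gas phase of the methoxycarbonyloxy member lies 2.1 kcal/mol above that of the cyanomethyl member.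

A gap between two barriers leaves open what has to be known next: what do the two transition states look like? At each, the reacting atoms form a ring of five atoms. The group stands on C5. The bond to ask about is N2-C5, and then O4-C3 at the other alkene carbon. Bond orders are Wiberg bond orders in the IAO basis, at B3LYP-D3(BJ)/def2-SVP. For these two bonds, the two members are about the same in the O4-C3 distance, the N2-C5 distance, the share of its change in bond order that O4-C3 has made and the share of its change in bond order that N2-C5 has made, all at the transition state. And where on the path does the saddle point stand? In the calculation, the transition state is central in both members.

Where does the step end? Each product is drawn with a five-membered ring of O4, N1, N2, C5 and C3, fused to the six-membered carbocycle, as in `COC(=O)O[C@@]12CCCC[C@@H]1ON=N2`. For these products, the reaction energy in electronic energy between the separate, relaxed molecules of the two sides at ωB97M-V/def2-TZVP//B3LYP-D3(BJ)/def2-SVP in the gas phase for the cyanomethyl member, -11.7 kcal/mol, and that for the methoxycarbonyloxy member, -12.3 kcal/mol, are about the same.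

One check remains: does the gap between the barriers hang on the level of theory? The barrier in electronic energy above the separated molecules at B3LYP-D3(BJ)/def2-SVP in the gas phase for the cyanomethyl member, 24.7 kcal/mol, is lower than that for the methoxycarbonyloxy member, 26.8 kcal/mol.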